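A: Here is the reaction as drawn: `c1(ncnc2c1[nH]cn2)-c1ccc(C)c(N(C(c2ccc(OCc3ncccc3)cc2)=O)C[CH:5]=[CH2:9])[c:4]1>>[c:4]12c(-c3ncnc4c3[nH]cn4)ccc(C)c1N(C[C@H:5]2[CH2:9])C(c1ccc(OCc2ccccn2)cc1)=O`. C4 is the aryl carbon that bears the radical. One of its ring neighbours carries the fused heteroaryl group, and the other carries the amide nitrogen.

B: And on the alkene side?

A: The same nitrogen bears the allyl group. Its inner carbon, C5, is double-bonded to the terminal methylene carbon, C9.

B: What has to change?

A: C5-C4 forms and C9-C5 turns into a single bond. The radical then sits on C9. The drawing shows a closure of a five-membered ring by an aryl radical onto an allyl group.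

B: What would one expect from the structures alone?

A: The forecaster reasoned that the aryl radical is highly reactive, and that it gains a strong sigma bond for a weaker pi bond. It expected a strongly exothermic step with an early transition state. Lost rotational freedom should add to the barrier in free energy.

B: And the forming bond?

A: An early transition state should keep C5-C4 long.

B: So how far apart are those two carbons in the calculated saddle point?

A: The optimised structure has C5-C4 measuring 2.36 Å at the transition state. The guess of 2.30 Å for C5-C4 came out 0.06 Å too short. The product has C5-C4 at 1.52 Å at the product end.

B: What about the two alkene carbons?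

A: They show C9-C5 at 1.32 Å at the reactant end, a C9-C5 distance of 1.34 Å at the saddle and a C9-C5 distance of 1.49 Å at the product end of the path.

B: How high is the barrier?

A: The zero is the reactant-side minimum, in gas-phase free energy (298 K and 1 atm, low modes after Grimme). The neural network potential OrbMol v2 gave both geometries and energies. The step has a barrier of 3.7 kcal/mol. The blind guess of 8.0 kcal/mol for the barrier was 4.3 kcal/mol too high. One starting conformer lies behind the barrier.

B: And the energy balance of the whole step?

A: The calculation gives a reaction energy that comes to -34.2 kcal/mol between the two end minima. The potential approximates ωB97M-V in def2-TZVPD.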